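On seeing `C[C:1]1(C)[C:5](=O)[CH:2]=[C:3]1OC(F)(F)F>>C[C:1](C)=[C:3](OC(F)(F)F)[CH:2]=[C:5]=O`, the forecaster thought of a four-membered ring that should spring open. As drawn, from left to right, this step is an electrocyclic ring opening of a cyclobutenone to a vinylketene.

Let us read the drawing together, as you would at the board. Where are the atoms? The ring runs through C1, C5, C2 and C3. C1 carries two methyl groups, C5 carries the carbonyl oxygen, C2 carries a hydrogen, and C3 carries the trifluoromethoxy group. What has to change? C5-C1 breaks, and it is the one bond that does. C3-C1 rises to a double bond, C5-C2 rises to a double bond as well, and C2-C3 drops to a single bond. Nothing enters or leaves, so the whole change happens inside one molecule.

Now, with only these structures in hand, what should the barrier look like? The forecaster reasoned that the two methyl groups on C1 should bring the barrier down somewhat. What about the group on C3? The forecaster thought that the trifluoromethoxy group should pull electrons away and take back part of that gain. And where should the transition state sit? The forecaster expected the overall step to run only mildly downhill, so the transition state should be neither very early nor very late. How stretched should the breaking bond be? The forecaster pictured a bond stretched well past a normal single bond and short of a non-bonded contact. The forecaster concluded with one value for the barrier and one for the length of C5-C1. It concluded that the transition state would be central along the path.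

Now turn to the calculation, and take the breaking bond. The optimised structures show C5-C1 at 1.58 Å at the reactant end of the path and C5-C1 at 2.11 Å at the transition state. The forecast of 2.12 Å for C5-C1 was 0.01 Å too long, which counts as a hit.

How high is the climb to that point? What follows is electronic energy at ωB97M-V/def2-TZVP on geometries from B3LYP-D3(BJ)/def2-SVP in the gas phase wherever nothing else is named, with each barrier counted from the minimum at the reactant end of the path. For this ring opening the calculation gives a 28.7 kcal/mol barrier in electronic energy above the minimum at the reactant end of the path at ωB97M-V/def2-TZVP//B3LYP-D3(BJ)/def2-SVP in the gas phase. The blind forecast of 27.0 kcal/mol for the barrier in electronic energy above the minimum at the reactant end of the path at ωB97M-V/def2-TZVP//B3LYP-D3(BJ)/def2-SVP in the gas phase was 1.7 kcal/mol too low, which counts as a hit.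

That leaves the look of the transition state, and you can approach it through charges and bond orders. The charges are IAO charges and the bond orders are of Wiberg's kind, in the IAO basis, at B3LYP-D3(BJ)/def2-SVP. Where does the charge sit at the two ends of the breaking bond? The calculation places a charge of 0.37 e on C5 at the reactant end of the path and a charge of 0.40 e on C5 at the transition state. The other end shows a charge of 0.00 e on C1 at the reactant end of the path and a charge of -0.05 e on C1 at the transition state.

How far have the ring bonds come? You read C5-C1 with a bond order of 0.39 and C5-C2 with a bond order of 1.34. Beside them stand C3-C1 with a bond order of 1.27 and C2-C3 with a bond order of 1.34. C5-C1 has made 58% of its change in bond order. Along the path the bonds change in one stage. The blind forecast that the transition state would be central holds: this is a central transition state.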